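On the left of `C[S@:8](=[O:4])[CH:6]1CC(C#N)(C#N)[CH2:3]1>>C[S:8][OH:4].N#CC1(C#N)C[CH:6]=[CH:3]1`, C6 bears a methylsulfinyl group through S8, with O4 on that sulfur, and C3 bears H3 and stands next to a carbon with two cyano groups.

The step drawn here, read from left to right, is a sulfoxide syn elimination.

What is the reactant? It is a sulfoxide built on a four-membered carbon ring. The ring runs from C6 through a methylene carbon to the carbon with the two cyano groups and on to C3, and C3 is bonded to C6. C6 carries one hydrogen, and C3 carries a second hydrogen besides H3.

What stands on the right? Two molecules. One is `C[S:8][OH:4]`, in which S8 is bonded to the methyl group and to O4, and O4 bears the former H3. The sulfur-oxygen bond is drawn double in the reactant and single in this product. The other is `N#CC1(C#N)C=CC1`, a cyclobutene with both cyano groups on one ring carbon.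

Which bonds change? H3 passes from C3 to O4: H3-C3 breaks and H3-O4 forms. C6-S8 breaks, and the sulfur unit leaves the ring. C3-C6 rises to a double bond.

The comparison is of electronic energies in the gas phase; reaction energies are differences between the separate, relaxed molecules of the two sides; both levels are run on one set of geometries, from B3LYP-D3(BJ)/def2-SVP.

This step's reaction energy reads 19.2 kcal/mol at B3LYP-D3(BJ)/def2-SVP and 25.1 kcal/mol at B3LYP-D3(BJ)/def2-TZVP; that is a shift of +5.9 kcal/mol.

For this class (121 counted steps), the shift has its median at +4.7 kcal/mol; +2.9 kcal/mol to +6.1 kcal/mol holds eight of ten; not among those counted, this step lies inside that span.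

As to a further step of the class, add 4.7 kcal/mol to its reaction energy at B3LYP-D3(BJ)/def2-SVP to estimate the one at B3LYP-D3(BJ)/def2-TZVP, give or take 1.8 kcal/mol, as far as that span reaches from the median; such a margin covers the move from one level to the other and says nothing of the error left at the second.

This step by the rule: 19.2 kcal/mol plus 4.7 kcal/mol comes to 23.9 kcal/mol; at B3LYP-D3(BJ)/def2-TZVP the calculation gives 25.1 kcal/mol, a gap of 1.2 kcal/mol, inside the margin; without the median shift the two values lie 5.9 kcal/mol apart.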